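All the forecaster had was the drawn structures, the list of bonds that change, and the question; no energy and no geometry. The starting material is `C[CH:8](C)CC(=O)[CH:1]([NH2:2])[OH:7]`, which bears a hydroxyl group and an amino group on the same carbon, C1, next to a ketone. The products are `CC(C)CC(=O)C=O` and ammonia. With labels the step reads `C[CH:8](C)CC(=O)[CH:1]([OH:7])[NH2:2]>>C[CH:8](C)CC(=O)[CH:1]=[O:7].[NH3:2]`. The hydroxyl hydrogen H7 leaves O7 and ends up on the tertiary carbon C8 of the isobutyl end. The hydrogen that C8 carried, H8, goes to N2. C1-N2 breaks, and C1-O7 rises to a double bond. The reacting atoms C1, O7, H7, C8, H8 and N2 make up a ring of six atoms at the transition state.

The forecaster reasoned that a saturated tertiary carbon should be the least willing kind of carbon to take up one hydrogen and give away another in a single motion. It reasoned that no lone pair would be there to help a migrating hydrogen at C8. To the forecaster the exchange looked like a double hydrogen swap that should cost well above what a plain four-centre loss of ammonia would cost. For H8 the forecaster pictured a hydrogen roughly midway between C8 and N2, with the old bond expected to be moderately stretched. The forecaster thought that bond making and bond breaking would be balanced, so that the transition state should lie in the middle of the path.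

Now to the geometry of the saddle point. The bond from C8 to its old hydrogen starts from a C8-H8 distance of 1.10 Å at the reactant end of the path, and the optimised saddle point has a C8-H8 distance of 1.83 Å at the transition state. On this length, the forecast of 1.40 Å for C8-H8 came out 0.43 Å too short. The same hydrogen seen from nitrogen shows an N2-H8 distance of 1.12 Å, against an N2-H8 distance of 1.02 Å at the product end of the path. The blind forecast of 1.30 Å for N2-H8 at the transition state came out 0.18 Å too long. The other hydrogen, H7, sits with an O7-H7 distance of 1.15 Å and a C8-H7 distance of 1.57 Å. The bond to the leaving nitrogen has a C1-N2 distance of 1.57 Å.

How far has each bond come? A word on terms: by bond order is meant the Wiberg bond order in the IAO basis, by charge the IAO charge, at B3LYP-D3(BJ)/def2-SVP. For H8, C8-H8 has covered 82% of the way to its product bond order at the transition state, and N2-H8 has covered 73% of the way to its product bond order. For H7, O7-H7 has covered 39% of the way to its product bond order, and C8-H7 has covered 36% of the way to its product bond order. For the leaving group, C1-N2 has covered 24% of the way to its product bond order, and along the path C1-N2 lags behind C8-H8. Over the whole set, the several forming and breaking bonds have made 50% of their change in bond order on average at the transition state. As to where the saddle point lies, the blind forecast that the transition state would be central holds: this is a central transition state.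

What remains is the height of the climb. The convention comes once: energies are given in electronic energy at ωB97M-V/def2-TZVP//B3LYP-D3(BJ)/def2-SVP in the gas phase, unless something else is named, and a barrier is counted from the minimum at the reactant end of the path. With two other functionals the calculation gives a barrier in electronic energy above the minimum at the reactant end of the path at B3LYP-D3(BJ)/def2-SVP in the gas phase that comes to 68.0 kcal/mol and a barrier in electronic energy above the minimum at the reactant end of the path at M06-2X/def2-TZVP//B3LYP-D3(BJ)/def2-SVP in the gas phase that comes to 71.8 kcal/mol. The reference value is a barrier in electronic energy above the minimum at the reactant end of the path at ωB97M-V/def2-TZVP//B3LYP-D3(BJ)/def2-SVP in the gas phase that comes to 70.8 kcal/mol. Against that number, the blind forecast of 72.0 kcal/mol for the barrier in electronic energy above the minimum at the reactant end of the path at ωB97M-V/def2-TZVP//B3LYP-D3(BJ)/def2-SVP in the gas phase came out 1.2 kcal/mol too high, which counts as a hit.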